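Which bonds must be made and which must lose order in `COC(=O)[N-:5][N+:4](C)=[CH2:2].NC(=O)[CH:6]=[CH2:9]>>COC(=O)[N:5]1[N:4](C)[CH2:2][C@@H:6](C(N)=O)[CH2:9]1`, and what barrier does this step carry?

The step drawn here, read from left to right, is a 1,3-dipolar cycloaddition of an azomethine imine to an alkene.

Two bonds form, C2-C6 and N5-C9. C2-N4 drops to a single bond, and C6-C9 drops to a single bond. No bond on either side breaks outright, and the N4-N5 bond stays in place throughout.

The azomethine imine `COC(=O)[N-:5][N+:4](C)=[CH2:2]` brings three reacting atoms in a row: C2, N4 and N5. C2 is a methylene end with two hydrogens and no other substituent, joined by its double bond to N4. N4 bears a methyl group and the formal positive charge. N5 bears the formal negative charge and a methoxycarbonyl group, attached through the carbonyl carbon, and it has no hydrogen.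

The alkene `NC(=O)[CH:6]=[CH2:9]` is acrylamide, and it brings two reacting atoms. C6 carries one hydrogen and the primary amide group. C9 is a methylene end with two hydrogens.

The pairing as drawn joins the methylene end of the azomethine imine to the substituted alkene carbon, and the anionic nitrogen to the methylene end of the alkene.

The product `COC(=O)[N:5]1[CH2:9][C@H:6](C(N)=O)[CH2:2][N:4]1C` contains a new five-membered ring, a pyrazolidine, made up of N5, N4, C2, C6 and C9. Both formal charges are gone, and C6 is now a stereocentre bearing the amide group and one hydrogen.

On geometries from B3LYP-D3(BJ)/def2-SVP throughout: electronic energies in the gas phase, with barriers from the complex of the two partners. The transition state computed for this step is the exo one. The two molecules first bind to a complex that lies 9.4 kcal/mol below them at B3LYP-D3(BJ)/def2-SVP; the saddle point lies above that complex and 3.5 kcal/mol below the separated molecules: hence the barriers here count from the complex. One caution: in a basis of this size each partner borrows the other's basis functions once the two are close, which lowers the complex and the transition state by a few kcal/mol against the separated molecules (basis-set superposition). This step's barrier reads 5.9 kcal/mol at B3LYP-D3(BJ)/def2-SVP and 7.5 kcal/mol at ωB97M-V/def2-TZVP, a move by +1.6 kcal/mol. The 133 steps of its class computed alike show +3.7 kcal/mol in the median for that change, eight of ten between +2.5 kcal/mol and +4.4 kcal/mol: this step lies under the lower end of that span. In eight of ten or more of these steps the class's median, added to the barrier at B3LYP-D3(BJ)/def2-SVP, gave the barrier at ωB97M-V/def2-TZVP to within 1.2 kcal/mol: on a next step of the class computed alike allow for that much. On this step itself 5.9 kcal/mol with the median added gives 9.6 kcal/mol, 2.1 kcal/mol from the 7.5 kcal/mol at ωB97M-V/def2-TZVP: outside that allowance; with nothing added the two barriers lie 1.6 kcal/mol apart; this step is one of the 133 steps counted.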